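`CC(C)(C)[C:4]1=[CH:8][S:1][C@H:9]1C>>CC(C)(C)/[C:4](=[CH:9]\C)[CH:8]=[S:1]`

`COc1ccc([C:4]2=[CH:8][S:1][C@@H:9]2C)cc1>>COc1ccc(/[C:4]([CH:8]=[S:1])=[CH:9]\C)cc1`

As drawn, from left to right, either reaction is a four-electron ring opening of a 2H-thiete.

One group separates the two structures: the tert-butyl member has a tert-butyl group on C4, and the 4-methoxyphenyl member has on that atom a benzene ring with a methoxy group para to the point of attachment. The rest of the drawing is common to both. Each reactant holds a ring of four atoms, one sulfur and three carbons. Around that ring, S1 is bonded to C8, C8 is double-bonded to C4, C4 is bonded to C9, and C9 is bonded to S1. C8 bears a hydrogen; C9 is a stereocentre bearing a hydrogen and a methyl group. In both reactions S1-C9 breaks, and no new bond forms between separate atoms. C8-C4 drops to a single bond. S1-C8 rises to a double bond, and so does C4-C9. The varied group thus stands on an atom that neither gains nor loses a bond as drawn, and that atom is next to C9, one end of the breaking bond. Each product is an open-chain thioaldehyde: C8 ends the chain in its double bond to S1, and C4 carries the varied group and is double-bonded to C9, which retains its methyl group.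

The zero of both barriers is the reactant at its lowest located minimum; the geometries come from the gas phase for both media; which barrier is the lower is said only for gaps over 1.0 kcal/mol; the kind of energy and the level stay the same throughout: electronic energy, at B3LYP-D3(BJ)/def2-SVP.

In the gas phase the barrier is 23.8 kcal/mol for the tert-butyl member and 22.3 kcal/mol for the 4-methoxyphenyl member; the 4-methoxyphenyl member's is the lower by 1.5 kcal/mol.

In a conductor-like polarizable continuum model of acetonitrile one finds a barrier of 22.2 kcal/mol for the tert-butyl member and of 21.2 kcal/mol for the 4-methoxyphenyl member, a gap of 1.0 kcal/mol: too close to call.

From the gas phase to the conductor-like model of acetonitrile the tert-butyl member's barrier moves by -1.6 kcal/mol and the 4-methoxyphenyl member's by -1.1 kcal/mol; the gap between the two, counted as the 4-methoxyphenyl member's barrier less the tert-butyl member's, changes from -1.5 kcal/mol to -1.0 kcal/mol, by 0.5 kcal/mol.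

Over 114 counted pairs, made of 91 reactions of this class, by size, the median move is 1.2 kcal/mol for a barrier and 0.4 kcal/mol for a gap, and eight gaps of ten move by 0.9 kcal/mol or less; of the 72 pairs whose gap is called in the gas phase, the order in the conductor-like model of acetonitrile is the same in 67, the reverse in none and too close to call in 5; this pair is one of those counted.

For a further pair of this class, carry the gap over from the gas phase to the conductor-like model of acetonitrile unchanged and allow 0.9 kcal/mol, which covers eight cases of ten; the barriers themselves move at least twice as far: 1.2 kcal/mol in the median against 0.4 kcal/mol; how true the continuum model is lies outside these numbers.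

Worked on this pair: a move of 0.5 kcal/mol, within the allowance of 0.9 kcal/mol; the pair's order, called in the gas phase, comes too close to call in the conductor-like model of acetonitrile.

How often such an estimate holds was counted on some computed cases of the class; for further cases it may hold less often.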